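`COC(=O)c1ccc(-[n:2]2[n:5][n:4][c:3](C)[n:1]2)cc1`

What becomes of the bonds C3-N4 and N2-N5 in the step `COC(=O)c1ccc(-[n:2]2[n:5][n:4][c:3](C)[n:1]2)cc1>>COC(=O)c1ccc([N-:2][N+:1]#[C:3]C)cc1.[N:5]#[N:4]`, and what sits at the reacting atoms?

As drawn, from left to right, this step is a loss of dinitrogen from a 2,5-disubstituted tetrazole to a nitrile imine.

C3-N4 and N2-N5 are the two bonds that have to break, and as drawn no bond forms between atoms that were unconnected in the reactant. The reactant `COC(=O)c1ccc(-[n:2]2[n:5][n:4][c:3](C)[n:1]2)cc1` consists of two rings joined by a single bond. One is a six-membered benzene ring of carbons, which carries a methyl ester group at one position and, para to that group, the ring nitrogen N2. The other is a five-membered ring of four nitrogens and one carbon. Read around from N2, its members run N5, N4, C3, N1, and N1 closes back onto N2. N2 is the atom bearing the benzene ring. C3 bears a methyl group. N1, N4 and N5 bear no substituent.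

The two breaking bonds flank N5-N4 on either side. Cutting them takes N5 and N4 out of the ring as one unit, and that unit is dinitrogen, `[N:5]#[N:4]`, in which N5-N4 is a triple bond. The five-membered ring is gone, and the three atoms left from it form the open chain of `C[C:3]#[N+:1][N-:2]c1ccc(C(=O)OC)cc1`, with N1 at its centre. What is new in this chain is the triple bond C3-N1, a formal positive charge on N1 and a formal negative charge on N2. C3 now has the methyl group and N1 as its only neighbours, and N2 has N1 and the benzene ring as its neighbours.

B3LYP-D3(BJ)/def2-SVP, gas phase, for energies, geometries and harmonic frequencies alike; in this class one molecule passes through the saddle point, and both barriers count from the reactant at its lowest located minimum.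

Zero-point energy is what a molecule's vibrations keep at absolute zero; a barrier takes in its change from starting point to saddle point.

In electronic energy 37.8 kcal/mol, with zero-point energy 34.3 kcal/mol: this reaction's correction comes to -3.5 kcal/mol.

197 reactions counted for the class: a median correction of -3.7 kcal/mol, four in five between -3.9 kcal/mol and -3.6 kcal/mol.

Taking 3.7 kcal/mol off the electronic barrier of each of these reactions gave the one with zero-point energy to within 0.2 kcal/mol in at least four cases in five: the margin to keep.

Here: 34.1 kcal/mol with the median correction, 34.3 kcal/mol by the calculation: 0.2 kcal/mol apart, inside the margin.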